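How high is the barrier of this step, and how does that number move with the level of theory and the medium?

In `CC(=O)/[CH:3]=[N+:8](/C)[O-:1].C1CC1[C:7]#[CH:4]>>CC(=O)[C@@H:3]1[N:8](C)[O:1][C:7](C2CC2)=[CH:4]1`, C3 carries an acetyl group and one hydrogen and is double-bonded to N8. N8 bears a methyl group and O1, with the positive formal charge on N8 and the negative one on O1. On the other partner, C7 carries the cyclopropyl ring, and C4 is the terminal carbon with its one hydrogen. Two bonds form, C3-C4 and O1-C7, and these close a ring of five atoms in the product: C3, N8, O1, C7 and C4. C3-N8 drops to a single bond, and C4-C7 drops from a triple to a double bond. The step drawn here, read from left to right, is a 1,3-dipolar cycloaddition of a nitrone to an alkyne. The saddle point in question has the acetyl carbonyl group s-trans to the reacting C3-N8 double bond.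

From these structures, one would expect the acetyl group to lower the frontier orbitals of the nitrone. The forecaster reasoned that the cyclopropyl group would make the alkyne mildly electron-rich. It expected a reasonable match between the two partners. It also expected a barrier somewhat above that of the corresponding alkene addition because bending the alkyne should cost energy. The s-trans arrangement should be electronically slightly less assisted. The forecaster expected the reaction to give off energy because two pi bonds should be traded for two new sigma bonds. The forecaster assumed a cost from the new ring and from lost conjugation of the acetyl group.

Now the energies: what follows is electronic energy at ωB97M-V/def2-TZVP on geometries from B3LYP-D3(BJ)/def2-SVP in the gas phase, with each barrier counted from the separated molecules, wherever nothing else is named. The calculation finds an 11.6 kcal/mol barrier in electronic energy above the separated molecules at ωB97M-V/def2-TZVP//B3LYP-D3(BJ)/def2-SVP in the gas phase. The blind forecast of 15.5 kcal/mol for the barrier in electronic energy above the separated molecules at ωB97M-V/def2-TZVP//B3LYP-D3(BJ)/def2-SVP in the gas phase was 3.9 kcal/mol too high.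

The same geometries can be taken to other levels. The barrier in electronic energy above the separated molecules in the gas phase, always with the saddle point and the minima on both sides as optimised at B3LYP-D3(BJ)/def2-SVP, comes to 8.3 kcal/mol at B3LYP-D3(BJ)/def2-SVP, 7.4 kcal/mol at B3LYP-D3(BJ)/6-31G(d), 13.1 kcal/mol at M06-2X/def2-TZVP, 6.8 kcal/mol at PBE0-D3(BJ)/def2-SVP and 11.6 kcal/mol at ωB97M-V/def2-TZVP. Next comes the change of basis set alone: with B3LYP-D3(BJ)/def2-SVP as the reference, B3LYP-D3(BJ)/6-31G(d)//B3LYP-D3(BJ)/def2-SVP moves the barrier, counted from the separated molecules, by no more than 0.9 kcal/mol, in electronic energy in the gas phase: the two values count as about the same. Two other functionals complete the comparison. With B3LYP-D3(BJ)/def2-SVP as the reference, M06-2X/def2-TZVP//B3LYP-D3(BJ)/def2-SVP gives a barrier, counted from the separated molecules, that is 4.8 kcal/mol higher, in electronic energy in the gas phase. With B3LYP-D3(BJ)/def2-SVP as the reference, PBE0-D3(BJ)/def2-SVP//B3LYP-D3(BJ)/def2-SVP gives a barrier, counted from the separated molecules, that is 1.5 kcal/mol lower, in electronic energy in the gas phase.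

The medium comes last, in four continuum settings. In the first pair, the barrier, counted from the separated molecules, rises by 3.9 kcal/mol on the way from the gas phase into a conductor-like polarizable continuum model of acetonitrile, at B3LYP-D3(BJ)/def2-SVP, in electronic energy, and the barrier, counted from the separated molecules, rises by 3.9 kcal/mol on the way from the gas phase into the SMD (solvation model based on density) continuum model of acetonitrile, at B3LYP-D3(BJ)/def2-SVP, in electronic energy. In the second pair, the barrier, counted from the separated molecules, rises by 2.2 kcal/mol on the way from the gas phase into a conductor-like polarizable continuum model of toluene, at B3LYP-D3(BJ)/def2-SVP, in electronic energy, and the barrier, counted from the separated molecules, rises by 2.4 kcal/mol on the way from the gas phase into the SMD (solvation model based on density) continuum model of toluene, at B3LYP-D3(BJ)/def2-SVP, in electronic energy.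

That leaves where the step leads. The path ends with a reaction energy of -39.9 kcal/mol in electronic energy between the minima at the two ends of the path at B3LYP-D3(BJ)/def2-SVP in the gas phase. The step also has a reaction energy of -45.2 kcal/mol in electronic energy between the minima at the two ends of the path at ωB97M-V/def2-TZVP//B3LYP-D3(BJ)/def2-SVP in the gas phase. The calculation adds a reaction energy of -51.5 kcal/mol in electronic energy between the separate, relaxed molecules of the two sides at ωB97M-V/def2-TZVP//B3LYP-D3(BJ)/def2-SVP in the gas phase. The blind forecast of -42.0 kcal/mol for the reaction energy in electronic energy between the separate, relaxed molecules of the two sides at ωB97M-V/def2-TZVP//B3LYP-D3(BJ)/def2-SVP in the gas phase was 9.5 kcal/mol too high.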